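What tells the endo path from the exo path when this aldehyde adds across this spiro diene, and how high is each barrier?

Let us begin with the drawing, `C1CC12[CH:8]=[CH:1][CH:5]=[CH:3]2.c1coc(C[CH:2]=[O:9])n1>>c1coc(C[C@@H:2]2[C@H:8]3C4(CC4)[C@H:3]([CH:5]=[CH:1]3)[O:9]2)n1`. The diene is `C1CC12[CH:8]=[CH:1][CH:5]=[CH:3]2`, a five-membered ring with double bonds between C8 and C1 and between C5 and C3. The carbon between C8 and C3 is shared with a cyclopropane ring, so both ends of the diene have this spiro centre right next to them. The partner is the aldehyde `c1coc(C[CH:2]=[O:9])n1`. O9 is its carbonyl oxygen, and C2, its carbonyl carbon, bears a hydrogen and a methylene group. That methylene links C2 to an oxazole ring, at the ring carbon between the oxygen and the nitrogen.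

Which bonds must change? C8-C2 forms and C3-O9 forms, and these close a ring of six atoms with C1 and C5. In the same step C2-O9 drops to a single bond, C8-C1 and C5-C3 drop to single bonds, and C1-C5 rises to a double bond. The drawn bonds are alike on both paths, and the two go by name: the endo path ends at `C1=C[C@H]2[C@@H](Cc3ncco3)O[C@@H]1C21CC1` and the exo path at `C1=C[C@H]2O[C@H](Cc3ncco3)[C@@H]1C21CC1`.

What could one say from the structures alone? The forecaster reasoned that the saturated methylene would give the endo arrangement no classical electronic help. The forecaster reasoned that the oxazole ring would fold over the diene on the endo approach and gain dispersion contact near C1-C5. The forecaster reasoned that the exo approach would push the same group toward the spiro carbon and its cyclopropane. The forecaster argued that both effects would point the same way. The forecaster expected that the endo path would have the lower barrier. The forecaster judged that the margin would stay limited because a strong electronic endo driver would be missing.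

Unless the sentence names something else, read every energy as electronic energy at ωB97M-V/def2-TZVP on geometries from B3LYP-D3(BJ)/def2-SVP in the gas phase and every barrier as measured from the separated molecules. On the order of the two barriers, the blind forecast that the endo path would have the lower barrier holds: the barrier in electronic energy above the separated molecules at ωB97M-V/def2-TZVP//B3LYP-D3(BJ)/def2-SVP in the gas phase on the exo path, 20.8 kcal/mol, is higher than that on the endo path, 18.7 kcal/mol. The blind forecast of 1.5 kcal/mol for the gap by which the endo path would lie below the other, both barriers taken in electronic energy above the separated molecules at ωB97M-V/def2-TZVP//B3LYP-D3(BJ)/def2-SVP in the gas phase, came out 0.6 kcal/mol too small, which counts as a hit.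

Now let us follow each path to its transition state, where the reacting atoms form a ring of six atoms. By bond order is meant the Wiberg bond order in the IAO basis, at B3LYP-D3(BJ)/def2-SVP. Take the two new bonds on each path in turn: C8-C2 is further along than C3-O9 at the endo transition state, and C8-C2 is further along than C3-O9 at the exo transition state. Where does each saddle point stand along its path? The transition state is central in both paths.

With both paths walked, here is the verdict: the endo path is favoured over the exo path, of the paths computed. In the calculation, the barrier in electronic energy above the separated molecules at ωB97M-V/def2-TZVP//B3LYP-D3(BJ)/def2-SVP in the gas phase of the endo path lies 2.1 kcal/mol below that of the exo path.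

What about the two adducts themselves? The reaction energy in electronic energy between the separate, relaxed molecules of the two sides at ωB97M-V/def2-TZVP//B3LYP-D3(BJ)/def2-SVP in the gas phase on the exo path, -10.3 kcal/mol, and that on the endo path, -10.6 kcal/mol, are about the same. And the two transition states, set side by side? The two paths are about the same in the C8-C2 distance, the C3-O9 distance, the mean share of their change in bond order that the two forming bonds have made and the synchronicity, all at the transition state.

One more view of the two barriers comes from the level that supplied the geometries: the barrier in electronic energy above the separated molecules at B3LYP-D3(BJ)/def2-SVP in the gas phase on the exo path, 17.0 kcal/mol, is higher than that on the endo path, 15.3 kcal/mol.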